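The question: for the step `O([C@]12[C:2](C(O[C@@H]2CC[C@@H]1CBr)=O)=[CH2:3])C(C)=O.F[C:1](F)F>>C1(=O)O[C@H]2[C@@]([C:2]1[CH2:3][C:1](F)(F)F)([C@@H](CBr)CC2)OC(=O)C`, which bonds change, what are the bond lengths at the saddle point, and how large is the barrier?

C3 is the methylene end of the double bond and carries two hydrogens. C2, the other alkene carbon, is a ring atom of the ring ester: it is bonded to the carbonyl carbon of that ester and to the ring carbon that bears the acetoxy group. The next ring carbon along bears the bromomethyl group. C1 carries three fluorine atoms and the unpaired electron. What happens here is an attack of a carbon radical on the unsubstituted end of an alkene that bears a carbonyl group.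

One new bond appears: C3-C1 forms. C3-C2 turns into a single bond, and the product is drawn with the unpaired electron on C2, beside the carbonyl carbon.

How long are C3-C1 and C3-C2 at the transition state? The computed geometry has C3-C1 at 2.45 Å at the saddle and C3-C2 measuring 1.34 Å in the transition structure. For comparison, the calculation finds C3-C2 measuring 1.32 Å at the reactant end and C3-C2 measuring 1.48 Å at the product end of the path, with C3-C1 of length 1.52 Å in the path's last minimum.

How high does the barrier lie, and where does the step come out in energy? For these questions, gas-phase electronic energy is meant, counted from the two partners' complex. The neural network potential OrbMol v2 provided both energies and geometries. The calculation yields a barrier of 1.4 kcal/mol. For the step as a whole, it gives a reaction energy of -39.4 kcal/mol, from start to end of the path. Only one starting conformer and arrangement of the partners was followed. The potential mimics ωB97M-V with def2-TZVPD.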